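`[CH3:5][OH:1].N#Cc1ccc([C:7](C2CC2)=[O:9])cc1>>[CH2:5]=[O:1].N#Cc1ccc([C@H:7](C2CC2)[OH:9])cc1`

`[CH3:5][OH:1].Fc1ccc([C:7](C2CC2)=[O:9])cc1>>[CH2:5]=[O:1].Fc1ccc([C@H:7](C2CC2)[OH:9])cc1`

The two reactions shown share their class: either one, taken from left to right as drawn, is an uncatalysed transfer of two hydrogens from an alcohol to a carbonyl group.

The single change between the two structures lies in the group on C7: in the 4-cyanophenyl member its benzene ring bears a cyano group, and in the 4-fluorophenyl member it bears a fluorine atom, each at the ring position opposite the carbon joined to C7. On the left-hand side of each reaction stand methanol and an aryl cyclopropyl ketone, whose carbonyl carbon is C7 and whose carbonyl oxygen is O9. On the right-hand side stand formaldehyde and a secondary alcohol, in which C7 bears the former H5 and O9 bears the former H1. In both reactions the right-hand side has two bonds that the left-hand side does not have, H5-C7 and H1-O9, and two bonds of the left-hand side are gone, H5-C5 and O1-H1. C5-O1 rises to a double bond, and C7-O9 drops to a single bond. The changed aryl group sits on C7, an atom whose bonds change, on both sides of each reaction: in the ketone on the left and in the alcohol on the right. The cyano group and the fluorine atom themselves stand further off, across the ring from C7.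

Neither kind of energy has structures of its own: structures and harmonic frequencies are those of B3LYP-D3(BJ)/def2-SVP; the reaction energies compared come from the single level B3LYP-D3(BJ)/def2-SVP, for the gas phase; reaction energies are ranked with their signs, the more negative being the lower, and not ranked at 1.0 kcal/mol or less apart; both reaction energies are defined alike: the difference between the separate, relaxed molecules of the two sides, with the left-hand side subtracted; in the zero-point-corrected energy each molecule's electronic energy is raised by the zero-point energy of its harmonic vibrations.

In electronic energy, 12.7 kcal/mol is computed as the reaction energy of the 4-cyanophenyl member, 14.1 kcal/mol as that of the 4-fluorophenyl member; the difference comes to 1.4 kcal/mol, and the lower value belongs to the 4-cyanophenyl member.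

The 4-cyanophenyl member has a reaction energy of 11.7 kcal/mol in the zero-point-corrected energy, the 4-fluorophenyl member one of 13.0 kcal/mol, so that the 4-cyanophenyl member lies 1.3 kcal/mol lower.

Subtracting the 4-cyanophenyl member's reaction energy from the 4-fluorophenyl member's gives the energy of a formal exchange: the 4-fluorophenyl member's reaction forwards, the 4-cyanophenyl member's backwards.

From electronic energy to the zero-point-corrected energy, -1.0 kcal/mol is the shift of the 4-cyanophenyl member's reaction energy and -1.1 kcal/mol that of the 4-fluorophenyl member's; that takes the difference from +1.4 kcal/mol to +1.3 kcal/mol: a change of 0.1 kcal/mol.

For 242 pairs from 215 reactions of the class, by size, reaction energies shift by 0.3 kcal/mol in the median and differences change by 0.2 kcal/mol; eight in ten differences change by no more than 0.4 kcal/mol; 153 pairs can be ranked in electronic energy, and in the zero-point-corrected energy the ranking is unchanged in 145, reversed in none and lost, as too close, in 8; that count includes this pair.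

In the case of one more pair from this class, the difference in electronic energy serves as the estimate in the zero-point-corrected energy, to within 0.4 kcal/mol eight times out of ten; of the 153 ranked pairs the ranking survives in 145; one reaction energy alone shifts by 0.3 kcal/mol in the median, more than the 0.2 kcal/mol of a difference but short of double; agreement between the two settings is counted; the accuracy of the harmonic treatment is a separate matter.

In this pair the difference changes by 0.1 kcal/mol, within the rule's 0.4 kcal/mol; and the 4-cyanophenyl member keeps the lower reaction energy from electronic energy to the zero-point-corrected energy.

How often such an estimate holds was counted on some computed cases of the class; for further cases it may hold less often.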